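Start with the ring of five atoms that the reacting atoms form at the saddle point of `C[N:6]=[N+:4]=[N-:8].CO[C:3]1=[CH:9]CCC1=O>>CO[C@:3]12C(=O)CC[C@H:9]1[N:8]=[N:4][N:6]2C`: N6, N4, N8, C9 and C3. The step drawn here, read from left to right, is a 1,3-dipolar cycloaddition of an azide to an alkene. What can you read off the drawing? On the left, a chain of three nitrogens carries a methyl group on N6, and N8 stands at the free end. The partner is a five-membered ring with a ketone, and its double bond C3-C9 carries a methoxy group on C3. Which bonds have to change? Two bonds form, N6-C3 and N8-C9. C3-C9 drops to a single bond, and so does N6-N4.

Now, where does the geometry come from? The saddle point and the minima on both sides were optimised at B3LYP-D3(BJ)/def2-SVP in gas phase, and every other level in this case is a single point on those geometries. The level is B3LYP-D3(BJ)/def2-SVP in the gas phase, the energies are given in electronic energy and a barrier is counted from the separated molecules, unless something else is named. So you have two questions to ask. How high is the barrier, and how far does the number differ from level to level?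

Begin with the level of the geometry. The calculation gives a barrier that comes to 11.1 kcal/mol above the separated molecules, in electronic energy at B3LYP-D3(BJ)/def2-SVP in the gas phase. For the two sides of the step, you get a -22.4 kcal/mol reaction energy between the separate, relaxed molecules of the two sides, in electronic energy at B3LYP-D3(BJ)/def2-SVP in the gas phase.

What happens when you change the basis set alone, to B3LYP-D3(BJ)/def2-TZVP? This single point yields a barrier that comes to 16.9 kcal/mol above the separated molecules, in electronic energy at B3LYP-D3(BJ)/def2-TZVP//B3LYP-D3(BJ)/def2-SVP in the gas phase. Between the two sides it has a -14.8 kcal/mol reaction energy between the separate, relaxed molecules of the two sides, in electronic energy at B3LYP-D3(BJ)/def2-TZVP//B3LYP-D3(BJ)/def2-SVP in the gas phase. In electronic energy in the gas phase, the change from B3LYP-D3(BJ)/def2-SVP to B3LYP-D3(BJ)/def2-TZVP//B3LYP-D3(BJ)/def2-SVP raises the barrier, counted from the separated molecules, by 5.8 kcal/mol.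

And if you keep the basis set of the geometry and change the functional, to ωB97X-D/def2-SVP? Here you read a barrier that comes to 15.7 kcal/mol above the separated molecules, in electronic energy at ωB97X-D/def2-SVP//B3LYP-D3(BJ)/def2-SVP in the gas phase. For the two sides, this single point has a -29.2 kcal/mol reaction energy between the separate, relaxed molecules of the two sides, in electronic energy at ωB97X-D/def2-SVP//B3LYP-D3(BJ)/def2-SVP in the gas phase. In electronic energy in the gas phase, the change from B3LYP-D3(BJ)/def2-SVP to ωB97X-D/def2-SVP//B3LYP-D3(BJ)/def2-SVP raises the barrier, counted from the separated molecules, by 4.6 kcal/mol. Outside that comparison, ωB97M-V/def2-TZVP, which benchmarks usually find more accurate, gives this step a barrier of 19.2 kcal/mol and a reaction energy of -25.9 kcal/mol on the same geometries.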